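What changes, atom by atom, between the two sides of this step? Start with the drawing: `C1CC(/[N:1]=[CH:2]/[CH:9]=[N+:3]=[N-:6])C1>>C1CC([n:1]2[n:6][n:3][cH:9][cH:2]2)C1`. As drawn, from left to right, this step is a ring closure of an alpha-diazoimine to a 1,2,3-triazole. On the left, a cyclobutyl group sits on the imine nitrogen N1, and N1 is double-bonded to C2, a carbon bearing one hydrogen. C2 is joined by a single bond to C9, which also bears one hydrogen and carries the diazo group: C9 is double-bonded to N3, the inner nitrogen with the positive formal charge, and N3 is double-bonded to N6, the terminal nitrogen with the negative formal charge. On the right stands a neutral triazole with five ring atoms, three of them nitrogen, and the cyclobutyl group on one of those nitrogens. The one new bond is N1-N6, which closes the ring. N1-C2 and C9-N3 drop to single bonds, and C2-C9 rises to a double bond. Reaction energies are differences between the reactant and the product, each at its lowest located minimum; the comparison is of electronic energies in the gas phase; the two levels differ in how the energy is computed, not in the structures: the geometries are those of B3LYP-D3(BJ)/def2-SVP. From M06-2X/def2-TZVP to ωB97M-V/def2-TZVP this step's reaction energy goes from -24.9 kcal/mol to -26.8 kcal/mol, a shift of -1.9 kcal/mol. Among the 92 steps counted for this class, the shift has a median of -2.4 kcal/mol, eight of ten from -2.9 kcal/mol to -1.8 kcal/mol; among those counted, this step lies inside that span. With a further step of this class in hand, its reaction energy at M06-2X/def2-TZVP less 2.4 kcal/mol stands for the one at ωB97M-V/def2-TZVP, with a margin of 0.6 kcal/mol, that span's farthest reach from its median; that margin is on the change of level alone. Worked on this step, -24.9 kcal/mol less 2.4 kcal/mol makes -27.3 kcal/mol; the calculation at ωB97M-V/def2-TZVP has -26.8 kcal/mol, a gap of 0.5 kcal/mol, inside the margin.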